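`CCO[C@H:9]1[O:7][O:5][O:1][CH2:2]1`

An ethoxy group and a single hydrogen sit on C9 of the ring in `CCO[C@H:9]1[O:7][O:5][O:1][CH2:2]1`, and C2, the carbon next to it, carries two hydrogens. With four different groups on it, C9 is drawn as a stereocentre. The step as drawn is `CCO[C@H:9]1[O:7][O:5][O:1][CH2:2]1>>[O+:1]([O-:5])=[CH2:2].CCO[CH:9]=[O:7]`.

As drawn, from left to right, this step is a cycloreversion of a primary ozonide to a carbonyl oxide and a carbonyl compound.

The reactant is a five-membered ring of two carbons and three oxygens in a row. The product side has two separate molecules. One is `[O+:1]([O-:5])=[CH2:2]`, built from C2, O1 and O5, where O1 carries the positive charge and O5 the negative one. The other is `CCO[CH:9]=[O:7]`, a formate ester built from C9 and O7 with the ethoxy group. Two bonds break, C2-C9 and O5-O7. Atoms that were apart in the ring stay apart on the product side. C2-O1 rises to a double bond, and O7-C9 rises to a double bond.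

Electronic energies in the gas phase are used throughout; each reaction energy is taken between the separate, relaxed molecules of the two sides; both levels are run on one set of geometries, from B3LYP-D3(BJ)/def2-SVP. The reaction energy of this step is -9.7 kcal/mol at B3LYP-D3(BJ)/def2-SVP, -13.6 kcal/mol at B3LYP-D3(BJ)/def2-TZVP: the reaction energy shifts by -3.9 kcal/mol. In this class, with 31 steps counted, the median shift is -5.3 kcal/mol and eight of ten fall between -6.1 kcal/mol and -4.4 kcal/mol; this step is among those counted and lies over that span. As to a further step of the class, take 5.3 kcal/mol off the value at B3LYP-D3(BJ)/def2-SVP, and the result estimates its reaction energy at B3LYP-D3(BJ)/def2-TZVP, allowing 0.9 kcal/mol, that span's farthest reach from its median; the margin tells how well the one level can stand in for the other in this class, not how accurate either is. Applied to this step, the rule turns -9.7 kcal/mol into -15.0 kcal/mol (less 5.3 kcal/mol); the calculation at B3LYP-D3(BJ)/def2-TZVP has -13.6 kcal/mol; 1.4 kcal/mol apart, outside the margin.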